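`N#C[C:5]#[N+:4][O-:1].FC(F)(F)[N:2]=[CH2:6]`

What happens at the transition state of this ring closure when the group on C5 is cyano in one reaction and cyclopropyl in the other?

Let us begin with what both reactions share. The partner each time is `[CH2:6]=[N:2]C(F)(F)F`, with a methylene end at C6 joined by a double bond to N2, and N2 carries the trifluoromethyl group. The other molecule always has the chain C5, N4, O1, with a triple bond between C5 and N4, a positive formal charge on N4 and a negative one on O1. Drawn for the cyano member, the reaction is `N#C[C:5]#[N+:4][O-:1].FC(F)(F)[N:2]=[CH2:6]>>N#C[C:5]1=[N:4][O:1][CH2:6][N:2]1C(F)(F)F`. Two bonds form, C5-N2 and O1-C6, and the product holds a ring of five atoms: C5, N4, O1, C6 and N2. N2-C6 drops to a single bond and C5-N4 to a double bond in the same step.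

Now the one difference. The cyano member starts from `N#C[C:5]#[N+:4][O-:1]`, the cyclopropyl member from `[O-:1][N+:4]#[C:5]C1CC1`. The varied group sits directly on C5, an atom that gains a new bond, C5-N2. O1 lies at the other end of the chain and gains the new bond O1-C6. Two questions are open. How high is the barrier with each group? And what differs at the reacting atoms once the transition state is reached?

The setting, unless another is named: electronic energy, ωB97M-V/def2-TZVP//B3LYP-D3(BJ)/def2-SVP, the gas phase, with a barrier measured from the separated molecules. On the barrier itself, going from the cyclopropyl member to the cyano member raises the barrier in electronic energy above the separated molecules at ωB97M-V/def2-TZVP//B3LYP-D3(BJ)/def2-SVP in the gas phase by 6.6 kcal/mol, from 6.5 kcal/mol to 13.1 kcal/mol.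

Now the two transition states. For the reacting atoms, by bond order is meant the Wiberg bond order in the IAO basis, by charge the IAO charge, at B3LYP-D3(BJ)/def2-SVP. In the calculation, the transition state is early in both members, and the two members are about the same in the mean share of their change in bond order that the two forming bonds have made, the charge on C6 and the synchronicity, all at the transition state.

The group stands on C5. The next thing to ask about is C5-N2: what charge sits on each of its two ends? At C5, the calculation finds that the charge on C5 at the transition state of the cyclopropyl member, 0.11 e, is more positive than that at the transition state of the cyano member, 0.05 e. At N2, the computed result is that the charge on N2 at the transition state of the cyano member, -0.28 e, is more positive than that at the transition state of the cyclopropyl member, -0.36 e. At O1, the oxygen end of the other new bond, the charge on O1 at the transition state of the cyano member, -0.28 e, is more positive than that at the transition state of the cyclopropyl member, -0.32 e.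

Where does the step finish? Computed for the two products, the reaction energy in electronic energy between the separate, relaxed molecules of the two sides at ωB97M-V/def2-TZVP//B3LYP-D3(BJ)/def2-SVP in the gas phase for the cyclopropyl member, -45.8 kcal/mol, is lower than that for the cyano member, -41.5 kcal/mol. For a second look at the two barriers, the barrier in electronic energy above the separated molecules at B3LYP-D3(BJ)/def2-SVP in the gas phase for the cyano member, 10.7 kcal/mol, is higher than that for the cyclopropyl member, 3.6 kcal/mol.

And the charge on N2 at the transition state, does it go along with the barrier in this pair?

In this pair the lower barrier in electronic energy above the separated molecules at ωB97M-V/def2-TZVP//B3LYP-D3(BJ)/def2-SVP in the gas phase goes with the more negative charge on N2 at the transition state.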